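`FC(F)(F)c1ccc(-c2cc[n:1]cc2)cc1.[CH2:5]1[O:3][O:6]1`

The pyridine nitrogen N1 carries no substituent, and the ring position across from it bears a benzene ring with a trifluoromethyl group at the position across from that link. The partner is a three-membered ring of C5, O3 and O6, and C5 carries only hydrogens. The reaction is `FC(F)(F)c1ccc(-c2cc[n:1]cc2)cc1.[CH2:5]1[O:3][O:6]1>>FC(F)(F)c1ccc(-c2cc[n+:1]([O-:3])cc2)cc1.[CH2:5]=[O:6]`. The step drawn here, read from left to right, is an oxidation of a pyridine at nitrogen to its N-oxide by a dioxirane.

Comparing the two sides, N1-O3 forms, O3-O6 breaks and O3-C5 breaks, while O6-C5 rises to a double bond in the formaldehyde product.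

One would expect the parent dioxirane to be a very reactive oxidant because no alkyl group on C5 would feed electron density into the ring. The forecaster reasoned that the weak O3-O6 bond should make O3 easy to remove. It expected the distant trifluoromethyl group to make N1 somewhat less basic than in plain pyridine and to raise the barrier a little.

For the overall energy the forecaster argued that the new carbon-oxygen double bond should outweigh the lost O3-O6 bond. It thought the N1-O3 bond would be only moderately strong. It expected the electron-poor pyridine to make the product slightly less stable and to trim the driving force. The step should run downhill on balance.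

Throughout, energies are given in electronic energy at ωB97M-V/def2-TZVP//B3LYP-D3(BJ)/def2-SVP in the gas phase and a barrier is counted from the separated molecules, unless something else is named. The calculation finds a barrier that comes to 21.3 kcal/mol above the separated molecules, in electronic energy at ωB97M-V/def2-TZVP//B3LYP-D3(BJ)/def2-SVP in the gas phase. The blind forecast of 12.0 kcal/mol for the barrier in electronic energy above the separated molecules at ωB97M-V/def2-TZVP//B3LYP-D3(BJ)/def2-SVP in the gas phase proved 9.3 kcal/mol too low.

Now the other kinds of energy, one at a time. Zero-point energy is the vibrational energy that a molecule keeps even at absolute zero. With that term included comes a barrier that comes to 21.1 kcal/mol above the separated molecules, in electronic energy with zero-point energy at ωB97M-V/def2-TZVP//B3LYP-D3(BJ)/def2-SVP in the gas phase. Next, the barrier, counted from the separated molecules, moves by 0.2 kcal/mol when enthalpy takes the place of electronic energy at B3LYP-D3(BJ)/def2-SVP in the gas phase: the two values count as about the same. Free energy then enters with a barrier that comes to 31.4 kcal/mol above the separated molecules, in free energy (harmonic, 1 atm) at ωB97M-V/def2-TZVP//B3LYP-D3(BJ)/def2-SVP in the gas phase. The treatment of the low modes appears in a barrier that comes to 32.7 kcal/mol above the separated molecules, in free energy (low modes after Grimme, 1 atm) at ωB97M-V/def2-TZVP//B3LYP-D3(BJ)/def2-SVP in the gas phase. A change of standard state brings a barrier that comes to 29.6 kcal/mol above the separated molecules, in free energy (harmonic, 1 M) at ωB97M-V/def2-TZVP//B3LYP-D3(BJ)/def2-SVP in the gas phase, and the low-mode version of it stands at a barrier that comes to 30.8 kcal/mol above the separated molecules, in free energy (low modes after Grimme, 1 M) at ωB97M-V/def2-TZVP//B3LYP-D3(BJ)/def2-SVP in the gas phase.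

What remains is where the step leads. The path closes with a reaction energy of -29.9 kcal/mol between the minima at the two ends of the path, in electronic energy at ωB97M-V/def2-TZVP//B3LYP-D3(BJ)/def2-SVP in the gas phase. The same path also carries a reaction energy of -37.0 kcal/mol between the minima at the two ends of the path, in electronic energy at B3LYP-D3(BJ)/def2-SVP in the gas phase. The separated molecules give a reaction energy of -27.1 kcal/mol between the separate, relaxed molecules of the two sides, in electronic energy at ωB97M-V/def2-TZVP//B3LYP-D3(BJ)/def2-SVP in the gas phase. The blind forecast of -30.0 kcal/mol for the reaction energy in electronic energy between the separate, relaxed molecules of the two sides at ωB97M-V/def2-TZVP//B3LYP-D3(BJ)/def2-SVP in the gas phase proved 2.9 kcal/mol too low.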